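All four paths start from the same two molecules, the boron compound `CO[B:3](OC)[CH2:7]/[CH:8]=[CH:1]/Cl` and the aldehyde `FC[CH:4]=[O:2]`, and all four make and break the same bonds in the same step. C1-C4 forms between the chlorine-bearing alkene carbon and the carbonyl carbon, and B3-O2 forms between boron and the carbonyl oxygen. At the other end of the allyl unit, C7-B3 breaks. C8-C7 rises to a double bond, C1-C8 drops to a single bond and O2-C4 drops to a single bond. In the product the alkene stands at the end of the chain, and boron bears three oxygens. At the transition state of every path the reacting atoms form a ring of six atoms: B3, O2, C4, C1, C8 and C7.

What divides the paths is the relative arrangement at C1 and C4, each of which bears four different groups in the product, and the shape of that ring. Path 4 leads to `C=C[C@H](Cl)[C@@H](CF)OB(OC)OC` through a boat, path 2 to `C=C[C@@H](Cl)[C@H](CF)OB(OC)OC` through a chair, path 3 to `C=C[C@H](Cl)[C@H](CF)OB(OC)OC` through a boat, and path 1 to `C=C[C@@H](Cl)[C@@H](CF)OB(OC)OC` through a chair. The first two of these drawings are mirror images of each other, as are the last two, but the hand drawn is arbitrary: each path gives both enantiomers of its product. Throughout, by bond order is meant the Wiberg bond order in the IAO basis, by charge the IAO charge, at B3LYP-D3(BJ)/def2-SVP. How long are the three bonds that form or break at each of the four transition states, what charges do the two carbonyl atoms carry there, what barrier does each path have, and what goes with that barrier?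

Take the boat of path 4. Its optimised structure has 2.24 Å for C1-C4 and 1.57 Å for B3-O2 and 1.79 Å for C7-B3 at the transition state of path 4. The two carbonyl atoms carry a charge of -0.33 e on O2 and a charge of 0.20 e on C4. The chair of path 2 has 2.34 Å for C1-C4 and 1.60 Å for B3-O2 and 1.73 Å for C7-B3 at the transition state of path 2. Its carbonyl atoms carry a charge of -0.30 e on O2 and a charge of 0.21 e on C4. Path 3, again a boat, comes to 2.34 Å for C1-C4 and 1.51 Å for B3-O2 and 1.83 Å for C7-B3 at the transition state of path 3. There the carbonyl atoms carry a charge of -0.31 e on O2 and a charge of 0.19 e on C4. The chair of path 1 has 2.27 Å for C1-C4 and 1.58 Å for B3-O2 and 1.74 Å for C7-B3 at the transition state of path 1, and its carbonyl atoms carry a charge of -0.32 e on O2 and a charge of 0.20 e on C4.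

With the four geometries in hand, the energies come next: barriers are counted from the separated molecules; unless something else is named they are given in electronic energy, in the gas phase, at ωB97M-V/def2-TZVP//B3LYP-D3(BJ)/def2-SVP. In the calculation the four paths line up, in rising order of the barrier in electronic energy above the separated molecules at ωB97M-V/def2-TZVP//B3LYP-D3(BJ)/def2-SVP in the gas phase: path 2, 6.3 kcal/mol; path 1, 7.7 kcal/mol; path 3, 13.0 kcal/mol, and path 4, 13.3 kcal/mol, about the same. The two chair paths are the pair to set against each other. Path 2 is favoured over path 1, of the paths computed. Between these two, in the calculation, the barrier in electronic energy above the separated molecules at ωB97M-V/def2-TZVP//B3LYP-D3(BJ)/def2-SVP in the gas phase of path 2 lies 1.4 kcal/mol below that of path 1. Set beside the boat of path 3, the barrier in electronic energy above the separated molecules at ωB97M-V/def2-TZVP//B3LYP-D3(BJ)/def2-SVP in the gas phase of path 2 lies 6.7 kcal/mol below that of path 3. Set beside the boat of path 4, the barrier in electronic energy above the separated molecules at ωB97M-V/def2-TZVP//B3LYP-D3(BJ)/def2-SVP in the gas phase of path 2 lies 7.0 kcal/mol below that of path 4. What reaction energy does each path have? Across the four products, the calculation finds, in rising order of the reaction energy in electronic energy between the separate, relaxed molecules of the two sides at ωB97M-V/def2-TZVP//B3LYP-D3(BJ)/def2-SVP in the gas phase: path 1, -46.1 kcal/mol, and path 3, -46.1 kcal/mol, and path 2, -45.5 kcal/mol, and path 4, -45.5 kcal/mol, about the same.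

Which of the two forming bonds has come further at each transition state? At the transition state of path 4, B3-O2 is further along than C1-C4, and at the transition state of path 2, B3-O2 is further along than C1-C4. For the other two paths, at the transition state of path 3, C1-C4 is less advanced than B3-O2, and B3-O2 is further along than C1-C4 at the transition state of path 1. Does B3-O2 also stand beyond the breaking bond C7-B3? B3-O2 is further along than C7-B3 at the transition state of path 4, and at the transition state of path 2, B3-O2 is further along than C7-B3. For the other two paths, at the transition state of path 3, B3-O2 is further along than C7-B3, and at the transition state of path 1, B3-O2 is further along than C7-B3. Where along its own path does each transition state stand? Of the two boats, the transition state of path 4 is central, and the transition state of path 3 is central. Of the two chairs, the transition state of path 2 is early, and the transition state of path 1 is early.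

What length does the forming bond to boron have across the series? In rising order of the length of B3-O2 at the transition state: path 3, 1.51 Å; path 4, 1.57 Å, and path 1, 1.58 Å, and path 2, 1.60 Å, about the same. And the breaking bond to boron? In rising order of the length of C7-B3 at the transition state: path 2, 1.73 Å, and path 1, 1.74 Å, about the same; path 4, 1.79 Å; path 3, 1.83 Å. Does the barrier go along with the C7-B3 distance at the transition state? Among the four paths, in every pair that differs in both, the lower barrier in electronic energy above the separated molecules at ωB97M-V/def2-TZVP//B3LYP-D3(BJ)/def2-SVP in the gas phase goes with the shorter C7-B3 distance at the transition state; in one further pair the barrier differs though that distance does not.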